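`CC(=O)OC[C:3]1=[CH:7][C@H:2](C)[S:6](=O)(=O)[CH2:8]1>>CC(=O)OC[C:3](/[CH:7]=[CH:2]/C)=[CH2:8].O=[S:6]=O`

`C[C@@H:2]1[CH:7]=[C:3](c2ccccn2)[CH2:8][S:6]1(=O)=O>>C/[CH:2]=[CH:7]/[C:3](c1ccccn1)=[CH2:8].O=[S:6]=O`

The two reactions shown share their class: either one, taken from left to right as drawn, is a cheletropic loss of sulfur dioxide from a 3-sulfolene to a diene.

The one change between the two structures stands on C3: the acetoxymethyl member carries an acetoxymethyl group there, joined through its methylene carbon, and the 2-pyridyl member carries a 2-pyridyl group, joined through the ring carbon next to the ring nitrogen. The left-hand side of each reaction is a single molecule, a five-membered ring of S6, C2, C7, C3 and C8, with two oxygen atoms on S6, a methyl group on C2 and a double bond between C3 and C7. The right-hand side is two separate molecules: an open-chain diene and sulfur dioxide. The bond changes are the same in both members. C2-S6 breaks and C8-S6 breaks, and the ring is gone on the right-hand side. C2-C7 rises to a double bond, C3-C8 rises to a double bond, and C3-C7 drops to a single bond. On both sides the changed group sits directly on C3, an atom whose bonds change. On the left-hand side, C3 is next to C8, one of the two carbons bonded to S6.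

The level B3LYP-D3(BJ)/def2-SVP and electronic energy are common to the four reaction energies; reactants and products keep their gas-phase structures, and the solvent model is applied to these in a single-point calculation; for both members the reaction energy is taken between the separate, relaxed molecules of the two sides, right-hand side less left-hand side; a difference of 1.0 kcal/mol or less is too close to call; above that, the lower reaction energy is the more negative or less positive one.

In the gas phase, 8.8 kcal/mol is computed as the reaction energy of the acetoxymethyl member, 13.0 kcal/mol as that of the 2-pyridyl member, so that the acetoxymethyl member lies 4.2 kcal/mol lower.

The reaction energies in a conductor-like polarizable continuum model of acetonitrile are 12.1 kcal/mol (the acetoxymethyl member) and 15.7 kcal/mol (the 2-pyridyl member); the difference comes to 3.6 kcal/mol, and the lower value belongs to the acetoxymethyl member.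

The 2-pyridyl member's reaction energy less the acetoxymethyl member's equals the energy of an exchange on paper, in which the 2-pyridyl member's reaction runs forwards and the acetoxymethyl member's backwards.

The acetoxymethyl member's reaction energy shifts by +3.3 kcal/mol between the gas phase and the conductor-like model of acetonitrile; the 2-pyridyl member's shifts by +2.7 kcal/mol; that takes the difference from +4.2 kcal/mol to +3.6 kcal/mol: a change of 0.6 kcal/mol.

In this class, where 365 pairs of 285 reactions are counted, a pair's difference changes by a median of 0.5 kcal/mol, against 3.2 kcal/mol for a reaction energy alone, both as sizes; in eight pairs out of ten the change is 0.9 kcal/mol or less; 269 pairs can be ranked in the gas phase, and in the conductor-like model of acetonitrile the ranking is unchanged in 258, reversed in none and lost, as too close, in 11; that count includes this pair.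

On a further pair from this class, take the difference as it stands in the gas phase and use that value in the conductor-like model of acetonitrile: eight pairs out of ten stay within 0.9 kcal/mol; of the 269 ranked pairs the ranking survives in 258; for a single reaction energy the median shift is 3.2 kcal/mol, two times the difference's 0.5 kcal/mol or more; the counts compare one setting with the other and give no verdict on the continuum model.

Held against that rule, this pair's difference changes by 0.6 kcal/mol, within the rule's 0.9 kcal/mol; in the gas phase as in the conductor-like model of acetonitrile, the lower reaction energy belongs to the acetoxymethyl member.

How often such an estimate holds was counted on some computed cases of the class; for further cases it may hold less often.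

On the same geometries the more reliable ωB97M-V/def2-TZVP gives gas-phase reaction energies of +17.7 kcal/mol for the acetoxymethyl member and +20.8 kcal/mol for the 2-pyridyl member.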